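`[BH3-:3][NH3+:7].Fc1c(F)c(F)c([C:4](C2CC2)=[O:5])c(F)c1F`

What is the barrier of this step, and which numbers can stand for it? C4 is the carbonyl carbon, bonded to O5, to a pentafluorophenyl ring and to a cyclopropyl group; B3 carries H3 and is bonded to N7, which carries H7. The step as drawn is `[BH3-:3][NH3+:7].Fc1c(F)c(F)c([C:4](C2CC2)=[O:5])c(F)c1F>>[BH2:3][NH2:7].Fc1c(F)c(F)c([C@H:4](C2CC2)[OH:5])c(F)c1F`. The step drawn here, read from left to right, is a transfer of two hydrogens from an amine borane to a carbonyl group. H3 passes from B3 to C4 and H7 passes from N7 to O5: H3-C4 and H7-O5 form, B3-H3 and H7-N7 break, and C4-O5 drops to a single bond.

From the structures one would expect the fluorinated ring to pull electrons away from C4, which should bring the barrier under that of a plain dialkyl ketone. The forecaster reasoned that the ortho fluorines twisted the ring out of conjugation and that the ketone would lose little stabilisation at the transition state. The forecaster expected the cyclopropyl group to donate weakly into the carbonyl and to raise the barrier slightly. The forecaster reasoned that turning a carbonyl into a carbinol should release energy and that the change on the amine borane side should cost some of it back. It expected the electron-poor ketone to be a better hydride acceptor than an alkyl ketone. It also expected a contact between the hydroxyl and an ortho fluorine to stabilise the alcohol further.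

Unless something else is named, an energy here is an electronic energy at ωB97M-V/def2-TZVP on geometries from B3LYP-D3(BJ)/def2-SVP in the gas phase, and a barrier is counted from the separated molecules. For this step the calculation finds a barrier of 7.0 kcal/mol in electronic energy above the separated molecules at ωB97M-V/def2-TZVP//B3LYP-D3(BJ)/def2-SVP in the gas phase. The blind forecast of 19.0 kcal/mol for the barrier in electronic energy above the separated molecules at ωB97M-V/def2-TZVP//B3LYP-D3(BJ)/def2-SVP in the gas phase lies 12.0 kcal/mol over the calculated value.

With zero-point energy included, the step has a barrier of 6.1 kcal/mol in electronic energy with zero-point energy above the separated molecules at ωB97M-V/def2-TZVP//B3LYP-D3(BJ)/def2-SVP in the gas phase. Enthalpy gives a barrier of 5.2 kcal/mol in enthalpy above the separated molecules at ωB97M-V/def2-TZVP//B3LYP-D3(BJ)/def2-SVP in the gas phase. Free energy brings a barrier of 17.7 kcal/mol in free energy (harmonic, 1 atm) above the separated molecules at ωB97M-V/def2-TZVP//B3LYP-D3(BJ)/def2-SVP in the gas phase. Going from electronic energy to free energy (harmonic, 1 atm) at B3LYP-D3(BJ)/def2-SVP in the gas phase raises the barrier, counted from the separated molecules, by 10.7 kcal/mol.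

The treatment of low modes after Grimme gives each vibration an entropy between that of a harmonic oscillator and that of a free rotor, closer to the rotor the softer the vibration, while zero-point energy and enthalpy stay harmonic. That treatment gives a barrier of 18.2 kcal/mol in free energy (low modes after Grimme, 1 atm) above the separated molecules at ωB97M-V/def2-TZVP//B3LYP-D3(BJ)/def2-SVP in the gas phase. A change of standard state brings a barrier of 15.8 kcal/mol in free energy (harmonic, 1 M) above the separated molecules at ωB97M-V/def2-TZVP//B3LYP-D3(BJ)/def2-SVP in the gas phase. With the low-mode treatment and that standard state together, the step has a barrier of 16.3 kcal/mol in free energy (low modes after Grimme, 1 M) above the separated molecules at ωB97M-V/def2-TZVP//B3LYP-D3(BJ)/def2-SVP in the gas phase.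

The path ends at the alcohol and the boron-nitrogen product. The step has a -10.3 kcal/mol reaction energy in electronic energy between the minima at the two ends of the path at B3LYP-D3(BJ)/def2-SVP in the gas phase. The same minima show a -13.1 kcal/mol reaction energy in electronic energy between the minima at the two ends of the path at ωB97M-V/def2-TZVP//B3LYP-D3(BJ)/def2-SVP in the gas phase. The separated molecules show a -21.3 kcal/mol reaction energy in electronic energy between the separate, relaxed molecules of the two sides at ωB97M-V/def2-TZVP//B3LYP-D3(BJ)/def2-SVP in the gas phase. The blind forecast of -20.0 kcal/mol for the reaction energy in electronic energy between the separate, relaxed molecules of the two sides at ωB97M-V/def2-TZVP//B3LYP-D3(BJ)/def2-SVP in the gas phase lies 1.3 kcal/mol over the calculated value and counts as a hit.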